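In `C[N:7]([NH:8][N:6]=[O:9])[CH3:5]>>C[N-:7]/[NH+:8]=[N:6]\[O:9][CH3:5]`, the bond C5-O9 has to be made and the bond C5-N7 has to be broken. Both bonds belong to the same methyl carbon, C5. It starts on N7, which also bears a second methyl group, and it ends on O9, at the other end of the chain N7, N8, N6, O9. The chain itself stays intact, and N8 keeps its hydrogen in both structures. N6-O9 drops to a single bond, N6-N8 rises to a double bond, and the drawn product carries a negative formal charge on N7 and a positive one on N8, while the drawn reactant carries no formal charge. The step is therefore a transfer of one methyl group along the chain, within a single molecule.

The saddle point for this transfer and the minima on both sides were optimised at B3LYP-D3(BJ)/def2-SVP, and each other level is a single point on those structures. How high does the saddle point stand above the reactant end of the path? How far does that number differ from level to level? And how far apart do the two minima lie? Unless something else is named, an energy here is an electronic energy at B3LYP-D3(BJ)/def2-SVP in the gas phase, and a barrier is counted from the minimum at the reactant end of the path.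

The shifts come ahead of the barriers themselves. In electronic energy in the gas phase, the change from B3LYP-D3(BJ)/def2-SVP to M06-2X/def2-TZVP//B3LYP-D3(BJ)/def2-SVP raises the barrier, counted from the minimum at the reactant end of the path, by 6.2 kcal/mol. For the second single-point level, in electronic energy in the gas phase, the change from B3LYP-D3(BJ)/def2-SVP to ωB97M-V/def2-TZVP//B3LYP-D3(BJ)/def2-SVP raises the barrier, counted from the minimum at the reactant end of the path, by 4.7 kcal/mol. With the shifts stated, the barriers themselves come next. With the saddle point and the minima on both sides kept as optimised at B3LYP-D3(BJ)/def2-SVP, the barrier in electronic energy above the minimum at the reactant end of the path in the gas phase comes to 68.2 kcal/mol at B3LYP-D3(BJ)/def2-SVP, 74.4 kcal/mol at M06-2X/def2-TZVP and 72.9 kcal/mol at ωB97M-V/def2-TZVP.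

Now the two ends of the path, the methyl group on N7 and the methyl group on O9. For these two minima the calculation gives a 23.6 kcal/mol reaction energy in electronic energy between the minima at the two ends of the path at B3LYP-D3(BJ)/def2-SVP in the gas phase. The next single point yields a 24.7 kcal/mol reaction energy in electronic energy between the minima at the two ends of the path at M06-2X/def2-TZVP//B3LYP-D3(BJ)/def2-SVP in the gas phase. The remaining single point comes to a 26.5 kcal/mol reaction energy in electronic energy between the minima at the two ends of the path at ωB97M-V/def2-TZVP//B3LYP-D3(BJ)/def2-SVP in the gas phase.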